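`CCC[S@:1](=[O:2])[S:4][CH2:6]c1ccccc1`

Look first at what sits on the reacting atoms. S1 carries the propyl chain and the oxygen O2, and it is bonded to a second sulfur, S4. S4 is bonded to C6, which holds a phenyl ring and the hydrogen H6. Here is the step as drawn: `CCC[S@:1](=[O:2])[S:4][CH2:6]c1ccccc1>>CCC[S:1][OH:2].c1ccc([CH:6]=[S:4])cc1`.

The step drawn here, read from left to right, is a syn elimination of a thiosulfinate over five centres, giving a thiocarbonyl compound and a sulfenic acid.

What has to change? H6-O2 forms, while H6-C6 and S4-S1 break. C6-S4 rises to a double bond, and S1-O2 drops to a single bond. The reacting atoms form a ring of five atoms at the transition state.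

How high should the barrier be? The forecaster reasoned that S4-S1 was weaker than the carbon-sulfur bond broken in a simple sulfoxide elimination. It reasoned that the phenyl ring on C6 would weaken H6-C6. The forecaster expected a barrier below that of a simple sulfoxide elimination.

And what should the step cost? The forecaster reasoned that a strong carbon-hydrogen bond and a weak sulfur-sulfur bond would be traded for a strong oxygen-hydrogen bond and a weak carbon-sulfur pi bond. It thought the sulfenic acid would be a product of poor stability. Conjugation of the thioaldehyde with the ring should recover some energy. The forecaster expected the step to cost energy overall.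

Now you need numbers, and a convention for them: energies are given in electronic energy at ωB97M-V/def2-TZVP//B3LYP-D3(BJ)/def2-SVP in the gas phase and a barrier is counted from the reactant at its lowest located minimum, unless something else is named. How high is the saddle point? The calculation finds a barrier of 26.6 kcal/mol at ωB97M-V/def2-TZVP//B3LYP-D3(BJ)/def2-SVP in the gas phase, in electronic energy, above the reactant at its lowest located minimum.

The blind forecast of 28.0 kcal/mol for the barrier in electronic energy above the reactant at its lowest located minimum at ωB97M-V/def2-TZVP//B3LYP-D3(BJ)/def2-SVP in the gas phase came out 1.4 kcal/mol too high, which counts as a hit.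

But which barrier do you mean? Zero-point energy is the vibrational energy that every molecule keeps even in its lowest state. Include it and you get a barrier of 23.2 kcal/mol at ωB97M-V/def2-TZVP//B3LYP-D3(BJ)/def2-SVP in the gas phase, in electronic energy with zero-point energy, above the reactant at its lowest located minimum. Enthalpy brings a barrier of 22.8 kcal/mol at ωB97M-V/def2-TZVP//B3LYP-D3(BJ)/def2-SVP in the gas phase, in enthalpy, above the reactant at its lowest located minimum. Next stands a barrier of 23.9 kcal/mol at ωB97M-V/def2-TZVP//B3LYP-D3(BJ)/def2-SVP in the gas phase, in free energy (harmonic, 1 atm), above the reactant at its lowest located minimum. Treat the low modes differently and you get a barrier of 23.6 kcal/mol at ωB97M-V/def2-TZVP//B3LYP-D3(BJ)/def2-SVP in the gas phase, in free energy (low modes after Grimme, 1 atm), above the reactant at its lowest located minimum. Change the standard state and you get a barrier of 23.9 kcal/mol at ωB97M-V/def2-TZVP//B3LYP-D3(BJ)/def2-SVP in the gas phase, in free energy (harmonic, 1 M), above the reactant at its lowest located minimum. Make both choices and you have a barrier of 23.6 kcal/mol at ωB97M-V/def2-TZVP//B3LYP-D3(BJ)/def2-SVP in the gas phase, in free energy (low modes after Grimme, 1 M), above the reactant at its lowest located minimum.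

What if you keep the geometries and change the method? On the geometries optimised at B3LYP-D3(BJ)/def2-SVP, the saddle point's and those of the minima on both sides, the barrier in electronic energy above the reactant at its lowest located minimum in the gas phase comes to 15.7 kcal/mol at B3LYP-D3(BJ)/def2-SVP, 18.7 kcal/mol at B3LYP/6-31G(d), 15.6 kcal/mol at PBE0-D3(BJ)/def2-SVP, 22.5 kcal/mol at PBE0-D3(BJ)/def2-TZVP and 26.6 kcal/mol at ωB97M-V/def2-TZVP. Now hold each one against the level that made the geometries. With B3LYP-D3(BJ)/def2-SVP as the reference, B3LYP/6-31G(d)//B3LYP-D3(BJ)/def2-SVP gives a barrier, counted from the reactant at its lowest located minimum, that is 3.0 kcal/mol higher, in electronic energy in the gas phase. With B3LYP-D3(BJ)/def2-SVP as the reference, PBE0-D3(BJ)/def2-SVP//B3LYP-D3(BJ)/def2-SVP moves the barrier, counted from the reactant at its lowest located minimum, by no more than 0.1 kcal/mol, in electronic energy in the gas phase: the two values count as about the same. With B3LYP-D3(BJ)/def2-SVP as the reference, PBE0-D3(BJ)/def2-TZVP//B3LYP-D3(BJ)/def2-SVP gives a barrier, counted from the reactant at its lowest located minimum, that is 6.8 kcal/mol higher, in electronic energy in the gas phase.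

What does a continuum solvent do? At B3LYP-D3(BJ)/def2-SVP, in electronic energy, a conductor-like polarizable continuum model of acetonitrile in place of the gas phase moves the barrier, counted from the reactant at its lowest located minimum, by 0.4 kcal/mol: the two values count as about the same. At B3LYP-D3(BJ)/def2-SVP, in electronic energy, the SMD (solvation model based on density) continuum model of acetonitrile in place of the gas phase moves the barrier, counted from the reactant at its lowest located minimum, by 0.2 kcal/mol: the two values count as about the same. At B3LYP-D3(BJ)/def2-SVP, in electronic energy, a conductor-like polarizable continuum model of toluene in place of the gas phase moves the barrier, counted from the reactant at its lowest located minimum, by 0.3 kcal/mol: the two values count as about the same. At B3LYP-D3(BJ)/def2-SVP, in electronic energy, the SMD (solvation model based on density) continuum model of toluene in place of the gas phase moves the barrier, counted from the reactant at its lowest located minimum, by 0.2 kcal/mol: the two values count as about the same.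

Where does the step lead? The path closes with a 16.3 kcal/mol reaction energy at ωB97M-V/def2-TZVP//B3LYP-D3(BJ)/def2-SVP in the gas phase, in electronic energy, between the minima at the two ends of the path. Beside it stands a 5.4 kcal/mol reaction energy at B3LYP-D3(BJ)/def2-SVP in the gas phase, in electronic energy, between the minima at the two ends of the path. Next comes a 19.1 kcal/mol reaction energy at ωB97M-V/def2-TZVP//B3LYP-D3(BJ)/def2-SVP in the gas phase, in electronic energy, between the separate, relaxed molecules of the two sides.

The blind forecast of 15.0 kcal/mol for the reaction energy in electronic energy between the separate, relaxed molecules of the two sides at ωB97M-V/def2-TZVP//B3LYP-D3(BJ)/def2-SVP in the gas phase came out 4.1 kcal/mol too low.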